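`CC[C:5](CC(F)(F)F)([CH2:1]C)[S@:4](C)=[O:8]`

Reading the drawing for my own notes: C5 in `CC[C:5]([CH2:1]C)(CC(F)(F)F)[S@:4](C)=[O:8]` is a quaternary carbon, and it bears S4 of a methyl sulfoxide, a trifluoroethyl group, an ethyl group, and C1, the methylene carbon of a second ethyl group. S4 carries a methyl group and O8, drawn with a double bond, and S4 is a stereocentre as drawn. C1 carries a methyl group and two hydrogens, one of them named H1, and that named hydrogen is the one to keep track of. The whole step as drawn: `CC[C:5](CC(F)(F)F)([CH2:1]C)[S@:4](C)=[O:8]>>CC/[C:5](CC(F)(F)F)=[CH:1]\C.C[S:4][OH:8]`. As drawn, from left to right, this step is a sulfoxide syn elimination. Two bonds break, H1-C1 and C5-S4, and H1-O8 forms. One molecule goes in and two come out. In the alkene `C/[CH:1]=[C:5](\CC)CC(F)(F)F`, C1-C5 rises to a double bond; C5 now bears the ethyl and trifluoroethyl groups, and C1 bears the methyl group and one hydrogen, with that methyl drawn cis to the ethyl group on C5. In the sulfenic acid `C[S:4][OH:8]`, O8 now bears the former H1 and has a single bond to S4, and S4 bears the methyl group and O8.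
Counted from the reactant at its lowest located minimum: electronic energies, gas phase, geometries from B3LYP-D3(BJ)/def2-SVP throughout. The barrier of this step: 19.4 kcal/mol at B3LYP/def2-SVP; 21.0 kcal/mol at B3LYP-D3(BJ)/def2-SVP; the move, +1.6 kcal/mol. In its class the 121 steps computed alike have a median move of +1.0 kcal/mol; eight of ten moves range from +0.1 kcal/mol to +2.1 kcal/mol: this step lies inside that span. The median move of the class, +1.0 kcal/mol, falls short of the allowance in size, so the allowance weighs more; for a next step computed alike expect the barrier at B3LYP-D3(BJ)/def2-SVP within 1.1 kcal/mol of its barrier at B3LYP/def2-SVP plus the class's median: in the class itself that held for eight of ten or more of the steps. Left as it stands, this step's 19.4 kcal/mol at B3LYP/def2-SVP lies 1.6 kcal/mol from its barrier at B3LYP-D3(BJ)/def2-SVP; the sum with the median is 20.4 kcal/mol, 0.6 kcal/mol the distance left: within the allowance. The 121 steps counted do not include this step. On the same geometries the more reliable ωB97M-V/def2-TZVP gives this step a barrier of 32.2 kcal/mol.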